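The drawing `C[S@:6](=[O:4])[C@@H:5]1C(=O)CCC[CH2:1]1>>C[S:6][OH:4].O=C1CCC[CH:1]=[CH:5]1` places a sulfinyl group and a ketone carbonyl on neighbouring carbons of one carbocycle. The step drawn here, read from left to right, is a sulfoxide syn elimination. The reactant is a cyclohexanone, with a six-membered carbocycle that holds one ketone carbon. C5, the ring carbon bonded to that ketone carbon, carries one hydrogen and the sulfinyl group, whose sulfur S6 also bears a methyl group and the oxygen O4. S6 and C5 are both stereocentres, each with its configuration drawn. C1, the other ring neighbour of C5, carries two hydrogens, one of them named H1. Two bonds break, H1-C1 and C5-S6, and one forms, H1-O4: H1 passes from C1 to O4. C1-C5 rises to a double bond, and S6-O4 drops to a single bond. One molecule gives two. The sulfur fragment leaves as methanesulfenic acid, in which S6 holds the methyl group and O4, and O4 holds the former H1. The carbocycle emerges as cyclohexenone, with C5 of the new double bond attached to the ketone carbon and one hydrogen each on C1 and C5. Every barrier is taken from the reactant at its lowest located minimum; every barrier here is an electronic energy at B3LYP-D3(BJ)/def2-SVP; no structure was relaxed in a solvent model: each such model acts on the gas-phase geometries as they are. For this step a barrier of 18.2 kcal/mol in the gas phase stands beside one of 20.8 kcal/mol in a conductor-like polarizable continuum model of acetonitrile, and the shift is +2.6 kcal/mol. In the class as counted, 106 steps, the median of the shifts is +2.0 kcal/mol, and +0.8 kcal/mol to +3.0 kcal/mol is the span of eight in ten; this step, itself counted, lies within that span. With a further step of the class in view, the class's rule gives that step's barrier in the conductor-like model of acetonitrile as the one in the gas phase plus 2.0 kcal/mol, the margin being 1.2 kcal/mol, the farthest that the span runs from its median; the margin speaks of the shift alone and leaves open whether the continuum model is right; more than half of the median shift is margin here (1.2 kcal/mol of 2.0 kcal/mol): the direction carries to a further step, the size much less so. For the step at hand, 18.2 kcal/mol plus 2.0 kcal/mol gives 20.2 kcal/mol, beside 20.8 kcal/mol computed in the conductor-like model of acetonitrile; the gap, 0.6 kcal/mol, lies inside the margin; had nothing been added, 2.6 kcal/mol would lie between the two. B3LYP-D3(BJ)/def2-SVP puts this step's gas-phase barrier too low: on the same geometries ωB97M-V/def2-TZVP gives 33.3 kcal/mol.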